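`[Rh+2:4]<-1<-2<-3<-4(<-[n:2]5c(ccnc5-c5ccncc5)-c5[cH:6]c(-c6ccccc6)nnc5)(<-[c]5([c-]4(C)[c]3([c]2(C)[c]15C)C)C)[O:5]C(C(C)(C)C)=[O:1]`

The organic partner is a pyrimidine bearing a pyridyl group and a phenyl-substituted pyridazine ring, and it sits on Rh4 through its ring nitrogen N2. The step reads: `[Rh+2:4]<-1<-2<-3<-4(<-[n:2]5c(ccnc5-c5ccncc5)-c5[cH:6]c(-c6ccccc6)nnc5)(<-[c]5([c-]4(C)[c]3([c]2(C)[c]15C)C)C)[O:5]C(C(C)(C)C)=[O:1]>>[Rh+2:4]<-1<-2<-3<-45(<-[O:5]=C(C(C)(C)C)[OH:1])(<-[c]6(C)[c]4([c]1(C)[c]2([c-]36C)C)C)<-[n:2]1c(ccnc1-c1ccncc1)-c1[c:6]5c(nnc1)-c1ccccc1`. In kind, the step is a metalation of an aromatic carbon by rhodium, with the proton passed to a bound carboxylate. An arrow in the drawing shows a ligand atom that lends electrons to the metal, and arrows from neighbouring carbons stand for one side-on hold. Behind structures and energies stands a neural network potential named OrbMol v2. At the start Rh4 carries pentamethylcyclopentadienyl and pivalate. By the drawing, Rh4-C6 and H6-O1 form, and C6-H6 breaks. C6 belongs to the pyridazine ring, between the carbon joined to the pyrimidine and the carbon carrying phenyl, and the contact to Rh4 completes a five-membered ring that includes N2.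

Working from the drawing, the kind of step and a note on the starting form, with no number before it, the forecaster mistook the start for a saturated rhodium cation, though as drawn the metal has an open site, and reasoned that O1 could reach H6 only after the carboxylate swung round, through a six-membered concerted saddle in which C6 moved onto the metal as O1 pulled H6 away. It judged pivalate a fairly strong internal base and the cationic metal electrophilic, and it took the electron-poor diazine ring to make H6 relatively acidic, favouring an early-to-middling proton transfer. Against this it set the poor donation of that ring to rhodium, the phenyl beside C6 that had to twist and press against the methylated ring, the pyridyl beside N2 that crowded the metal, and the cost of bringing the biaryl link toward coplanarity, and it settled on a moderate barrier somewhat raised by crowding. For the end it pictured neutral pivalic acid held through O5, with H6 poorly stabilized, and it judged the trade of a carboxylate-metal bond for a metal-aryl bond and a weak acid donor slightly uphill, with the phenyl strain adding to this. At the saddle it pictured the rhodium-carbon bond as nearly formed and the carbon-hydrogen bond as clearly stretched.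

The energies come first. The whole holds a single positive charge overall, with no counterion. The start is the form with one arm of the carboxylate free, and the cost of getting there from the chelate is not counted. OrbMol v2 was fitted to ωB97M-V/def2-TZVPD; a small network trained at this level on like steps corrected the electronic energies. Zero-point energy is not part of the electronic energies, and a hydrogen moves in this step. Numbers mean gas-phase electronic energy, measured from the starting minimum. The calculation places a saddle point 10.2 kcal/mol above the start. The barrier comes from one starting conformer. On the barrier the forecaster named 17.0 kcal/mol, which is 6.8 kcal/mol too high. The second minimum sits 5.6 kcal/mol below the first. The guess for the end minus the start, 5.0 kcal/mol, ended up 10.6 kcal/mol too high.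

The geometry follows the three contacts that change in the step. Before the step Rh4-C6 is 2.67 Å, at the transition state 2.27 Å, after the step 2.07 Å. The guess for Rh4-C6 at the transition state, 2.22 Å, was 0.05 Å too short. Before the step C6-H6 is 1.08 Å, at the transition state 1.33 Å. The guess for C6-H6 in the transition structure, 1.35 Å, lay 0.02 Å too long. H6-O1 is 1.29 Å at the transition state and 0.98 Å after the step. At the saddle point the angle C6-H6-O1 comes to 168°. The remaining contacts on the metal complete the picture. Rh4-O5 goes from 2.06 Å before the step to 2.12 Å at the transition state and to 2.20 Å after the step. Before the step Rh4-N2 is 2.19 Å, at the transition state 2.21 Å, after the step 2.17 Å. At the saddle point the angle N2-Rh4-C6 is 78°, after the step 80°. The angle O5-Rh4-C6 measures 95° at the transition state.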